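The diene `CC(C)(C)[C:9]([CH:6]=[CH2:3])=[CH2:8]` and the alkyne `N#C[C:7]#[CH:4]` are the starting structures of two rival paths, and the paths differ in how the two carbons of the triple bond are matched with the two ends of the diene. In the diene, C9 carries the tert-butyl group; it is double-bonded to the methylene end C8 and single-bonded to C6, and C6 is double-bonded to the other methylene end, C3. In the alkyne, C7 carries the cyano group and C4 carries a hydrogen. Two pairings of these atoms are possible. On the para path, drawn as `CC(C)(C)[C:9]([CH:6]=[CH2:3])=[CH2:8].N#C[C:7]#[CH:4]>>CC(C)(C)[C:9]1=[CH:6][CH2:3][C:7](C#N)=[CH:4][CH2:8]1`, C3-C7 forms and C8-C4 forms. On the meta path, drawn as `CC(C)(C)[C:9]([CH:6]=[CH2:3])=[CH2:8].N#C[C:7]#[CH:4]>>CC(C)(C)[C:9]1=[CH:6][CH2:3][CH:4]=[C:7](C#N)[CH2:8]1`, the pairing is crossed: C3-C4 forms and C8-C7 forms. Two bonds form on each path, and each product holds a six-membered ring of C3, C4, C6, C7, C8 and C9. On both paths C4 and C7 stay bonded to each other, and C3 and C8 are the atoms that receive the new bonds on the diene side. The remaining changes appear in both drawings: C6-C9 rises to a double bond, C3-C6 drops to a single bond, C9-C8 drops to a single bond, and the triple bond between C4 and C7 ends as a double bond. What differs is the place of the two substituents on the ring. In the para product, C9 and C7 stand opposite each other across the ring; in the meta product, one ring atom, C8, lies between them. How far have the two new bonds come at each transition state? Which of the two has come further on each path? How high is each barrier, and what sets the two transition states apart?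

By bond order is meant the Wiberg bond order in the IAO basis, by charge the IAO charge, at B3LYP-D3(BJ)/def2-SVP. Take the para path: the calculation places C3-C7 at 2.58 Å and C8-C4 at 2.13 Å at the para transition state. The meta path brings the other pairing of atoms, and its optimised structure has C3-C4 at 2.14 Å and C8-C7 at 2.49 Å at the meta transition state. At each of these structures the reacting atoms form a ring of six atoms. As for the position on the path, the transition state is early in both paths.

How high do these two transition states stand? Unless something else is named, barriers are counted from the separated molecules and given in electronic energy, in the gas phase, at ωB97M-V/def2-TZVP//B3LYP-D3(BJ)/def2-SVP. From the meta path to the para path the barrier in electronic energy above the separated molecules at ωB97M-V/def2-TZVP//B3LYP-D3(BJ)/def2-SVP in the gas phase goes up by 1.1 kcal/mol, from 16.5 kcal/mol to 17.6 kcal/mol. Set side by side, the meta path is favoured over the para path, of the paths computed.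

The bonds come next. Which of each pair has come further? C8-C4 is further along than C3-C7 at the para transition state, while C3-C4 is further along than C8-C7 at the meta transition state. Read off the structures, C8-C4 and C3-C4 share the atom C4, which carries the hydrogen of the alkyne, while C3-C7 and C8-C7 share C7, which carries the cyano group. Do the ends of the diene differ between the paths in charge? The two paths are about the same in the charge on C3 and the charge on C8, all at the transition state. The alkyne carbons are the atoms that trade places in the pairing. The para structure shows C7 with a charge of -0.09 e at the para transition state and C4 with a charge of -0.14 e. The meta structure shows C7 with a charge of -0.09 e at the meta transition state and C4 with a charge of -0.14 e.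

What of the two products, with their substituents placed differently on the ring? The reaction energy in electronic energy between the separate, relaxed molecules of the two sides at ωB97M-V/def2-TZVP//B3LYP-D3(BJ)/def2-SVP in the gas phase on the meta path, -70.8 kcal/mol, and that on the para path, -70.7 kcal/mol, are about the same. A second set of barrier heights completes the comparison: the barrier in electronic energy above the separated molecules at B3LYP-D3(BJ)/def2-SVP in the gas phase on the meta path, 9.6 kcal/mol, and that on the para path, 10.3 kcal/mol, are about the same.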